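What has to happen to the bonds in `CCO[C:9]1=[CH:6][C@@H:3](c2ccccc2)[N:1]=[N:2][CH2:4]1>>CCO[C:9](/[CH:6]=[CH:3]/c1ccccc1)=[CH2:4].[N:1]#[N:2]`, and how high is the barrier on the way there?

Start with the bonds. Two bonds break, C3-N1 and C4-N2, and those are the only two links that are cut. No pair of atoms that stands apart in the reactant is joined in the products, so nothing here is a new connection. The other changes are changes of order between neighbours: C3-C6 rises to a double bond, C9-C4 rises to a double bond, N2-N1 rises to a triple bond, and C6-C9 drops to a single bond.

Now read the reactant, so that these labels mean something. Walk round its ring from C9 through C6, C3, N1, N2 and C4 and back to C9: six atoms in all. C9 carries the ethoxy group and a double bond to C6. C3 carries the phenyl group and a hydrogen, and it is the one stereocentre. C4 is a methylene group between N2 and C9. N1 and N2 are joined by a double bond.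

Cut the two bonds to nitrogen, and N1 and N2 leave as a nitrogen molecule. What remains is an open chain of four carbons, C4, C9, C6 and C3, with the ethoxy group still on C9 and the phenyl group still on C3. C4 is now a methylene end. Across C3-C6 the product is drawn trans, with the phenyl group opposite C9, and C3 is no longer a stereocentre.

The electron bookkeeping is short. Three pairs run round the ring in the drawing: the second pair of C6-C9 goes to C9-C4, the pair of C4-N2 goes to N2-N1, and the pair of C3-N1 goes to C3-C6. Both products are neutral, with no formal charge on any atom.

How high is the pass for this reorganisation?

Each number in a solvent rests on single points at the gas-phase geometries, in electronic energy at B3LYP-D3(BJ)/def2-SVP, and is set against the gas phase; the barrier is counted from the minimum at the reactant end of the path; up to 0.5 kcal/mol counts as about the same.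

For this step the calculation finds a barrier of 6.5 kcal/mol in the gas phase.

For acetonitrile, the conductor-like model raises the barrier by 0.8 kcal/mol; SMD raises it by 1.4 kcal/mol.

For toluene, the conductor-like model raises the barrier by 0.5 kcal/mol; SMD raises it by 1.1 kcal/mol: the first counts as about the same as in the gas phase.

In the conductor-like model the barrier comes out about the same in acetonitrile and in toluene: 0.3 kcal/mol apart.

The charges are IAO charges.

The labelled atoms are N1, N2, C3, C4, C6 and C9 of the reactant as drawn; at them C3-N1 and C4-N2 break, C3-C6 and C9-C4 rise to double bonds, N2-N1 rises to a triple bond and C6-C9 drops to a single bond.

At the transition state the labelled atoms bear about as much charge, signs aside, as at the reactant end of the path.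

Take 100 steps computed alike whose labelled atoms bear about as much charge, signs aside, at the transition state: acetonitrile in the conductor-like model lowers the barrier in 46 of them, leaves it about the same in 36 and raises it in 18; this step is among the 18 with the higher barrier; in SMD acetonitrile raises this step's barrier.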